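The drawing `C[C@@H:6]1[C:8](=O)[O:4][CH2:9]1>>C[CH:6]=[CH2:9].O=[C:8]=[O:4]` puts a methyl group and one hydrogen on C6, a carbonyl oxygen on C8 and two hydrogens on C9. A carbon-carbon bond breaks, a carbon-oxygen bond breaks, a carbon-carbon single bond becomes a double bond and a carbon-oxygen single bond becomes a double bond: this pattern the step shares with the other members of its class, steps that start from one molecule, all from two public data sets, all recomputed alike. Membership goes by the changing bonds and by which of them share an atom, not by what else the molecule bears; the largest member has 9 non-hydrogen atoms. The reactant is a lactone whose ring of four atoms runs from C6 to C8, on to the ring oxygen O4, on to C9 and back to C6. C6 is the one stereocentre of the molecule, and it stands directly beside the carbonyl carbon C8, while the methylene carbon C9 stands beside O4. Two ring bonds on opposite edges are lost: C6-C8 breaks and C9-O4 breaks, and the one molecule comes apart into two. The two ring bonds that remain are the ones that change order: C6-C9 rises to a double bond and O4-C8 rises to a double bond. At the saddle point the reacting atoms C6, C8, O4 and C9 form a ring of four atoms. The products are propene, with its new double bond between C6, now bearing the methyl group and one hydrogen, and C9, now a terminal methylene, and carbon dioxide, in which C8 bears O4 and the former carbonyl oxygen, each by a double bond. Counted from the minimum at the reactant end of the path: electronic energies, gas phase, geometries from B3LYP-D3(BJ)/def2-SVP throughout. Between M06-2X/def2-TZVP and ωB97M-V/def2-TZVP this step's barrier moves by -1.2 kcal/mol: from 45.8 kcal/mol to 44.6 kcal/mol. Eight of ten of the 99 steps of its class computed alike show a move between -1.5 kcal/mol and +0.7 kcal/mol, with a median of -0.9 kcal/mol: this step lies inside that span. The class moves by -0.9 kcal/mol in the median, by less than its allowance; on a single step the median may help or not; for a next step of this class computed alike, add the class's median to its barrier at M06-2X/def2-TZVP and allow 1.6 kcal/mol either way for the barrier at ωB97M-V/def2-TZVP: in the class itself that held for eight of ten or more of the steps. With nothing added this step's barriers at M06-2X/def2-TZVP and at ωB97M-V/def2-TZVP lie 1.2 kcal/mol apart; with the median added the sum reads 44.9 kcal/mol and misses by 0.3 kcal/mol: within the allowance. This step is one of the 99 steps counted.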